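Here is my step, `n1(c(/C=C/C(NO)=O)cc(c1)/[CH:7]=[CH:3]/C(=O)c1cscc1)C.[CH:5]1=[CH:9][CH:1]=[CH:4]C1>>N(C(=O)/C=C/c1cc(cn1C)[C@H:7]1[C@H:3](C(=O)c2cscc2)[C@@H:5]2C[C@H:4]1[CH:1]=[CH:9]2)O`: how high does the barrier lie, and how long are the new bonds at the transition state?

The forecaster thought that the new bonds would form in one thermal step, though unevenly. The forecaster was given the drawings, the bonds that change, the method and what was asked, but no number. It reasoned that the thienyl ketone would polarise the alkene and make C7 the electrophilic end. Taken alone, that polarisation should let C4 attack C7 and put C7-C4 in front of C3-C5.

The forecaster argued that the pyrrole ring on C7 would work against this. It reasoned that the ring would donate into the enone and make C7 less electrophilic. The forecaster judged that the thiophene ring would also donate somewhat into the carbonyl and weaken its pull. The forecaster concluded that the unevenness should be moderate, with C7-C4 the shorter of the two bonds.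

The forecaster expected a barrier above that of an unsubstituted vinyl ketone. It reasoned that this disubstituted alkene would have to give up part of its conjugation with the ring and the carbonyl, and that the pyrrole would raise its acceptor orbital. The forecaster pictured dispersion holding cyclopentadiene against the large flat substrate, which should add to the apparent barrier. The forecaster reasoned that the very reactive, pre-organised diene would work the other way.

Now let us turn to the calculation.

This is a Diels-Alder reaction.

Both geometries and energies come from a neural network potential, OrbMol v2. The potential was fitted to ωB97M-V/def2-TZVPD. Energies and geometries both include a correction from a small network taught on related steps at the potential's target DFT level.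

Gas-phase electronic energy is meant, counted from the partners' complex.

How high is the climb, then? The calculation finds a 20.2 kcal/mol barrier for this step. The blind forecast of 19.0 kcal/mol for the barrier proved 1.2 kcal/mol too low. For the step as a whole, the computed energies give a -19.6 kcal/mol reaction energy between the minima at either end. The start is one located arrangement of the partners, in one conformer, which need not be the lowest.

Next, compare the two sides of the drawing. C7-C4 and C3-C5 form, C7-C3 becomes a single bond, C4-C1 and C9-C5 drop to single bonds, and C1-C9 becomes double. How far has each of these bonds changed at the transition state? Charges and Wiberg bond orders are from GFN2-xTB. The new bonds show a C7-C4 bond order of 0.34 at the saddle and a C3-C5 bond order of 0.26. The bond between the alkene carbons shows a C7-C3 bond order of 1.41. Around the diene ring, the computation shows a C4-C1 bond order of 1.44, a C1-C9 bond order of 1.40 and a C9-C5 bond order of 1.49.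

Now for your question on the lengths. In the product, the new bonds measure a C7-C4 distance of 1.57 Å at the path's end and a C3-C5 distance of 1.57 Å at the end of the path. The saddle point shows C7-C4 at 2.14 Å. The guess of 2.15 Å for C7-C4 lay 0.01 Å too long. The other new bond measures a C3-C5 distance of 2.29 Å in the transition structure. The guess of 2.33 Å for C3-C5 ended up 0.04 Å too long. The carbonyl group on the alkene lies away from the diene (exo), and the other approach is not told here.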